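`CC(C)(C)[N+:9](=[CH2:4])[O-:5].N#CC[CH:7]=[CH2:2]`

Let us start with the ring of five atoms in which the bonds change, and walk round it on the board: C4, N9, O5, C7, C2, and back to C4. Here is the step as drawn: `CC(C)(C)[N+:9](=[CH2:4])[O-:5].N#CC[CH:7]=[CH2:2]>>CC(C)(C)[N:9]1[CH2:4][CH2:2][C@H:7](CC#N)[O:5]1`. The step drawn here, read from left to right, is a 1,3-dipolar cycloaddition of a nitrone to an alkene.

We take the left side of the arrow slowly. In the nitrone, C4 is a methylene end, joined by a double bond to N9. N9 carries a positive formal charge, the tert-butyl group and O5, and O5 carries the negative formal charge. In the alkene, C2 is a methylene end, joined by a double bond to C7, and C7 bears the cyanomethyl group. On the right side all five atoms belong to one ring. N9 keeps its tert-butyl group, C7 keeps its cyanomethyl group and is now a stereocentre, and the formal charges on N9 and O5 are gone.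

Two bonds form: C4-C2 joins the two methylene ends, and O5-C7 joins the oxygen to the substituted alkene carbon. C4-N9 drops to a single bond, and so does C2-C7. We now walk along the path from the two molecules toward the ring, with our eyes on the two pairs of atoms that must meet.

A word on conventions: the setting, unless another is named: electronic energy, B3LYP-D3(BJ)/def2-SVP, the gas phase, with a barrier measured from the complex of the two partners. And the bond orders are of Wiberg's kind, in the IAO basis.

Take C4 with C2 and O5 with C7 on the climb: once 27% of the stretch of the path in which the bonds change lies behind, the electronic energy at B3LYP-D3(BJ)/def2-SVP in the gas phase has come to 12.5 kcal/mol above the complex of the two partners; C4-C2 measures 2.45 Å (bond order 0.14), O5-C7 measures 2.35 Å (0.13).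

The ring of C4, N9, O5, C7 and C2 passes through an endo transition state. Where on the path does that transition state lie? The transition state is reached at 52% of the stretch of the path in which the bonds change.

How high does it stand? The climb comes out as an 18.7 kcal/mol barrier above the complex of the two partners, in electronic energy at B3LYP-D3(BJ)/def2-SVP in the gas phase. Beside it stands a 22.5 kcal/mol barrier above the complex of the two partners, in electronic energy at ωB97M-V/def2-TZVP//B3LYP-D3(BJ)/def2-SVP in the gas phase.

At that transition state, how far have C4-C2 and O5-C7 come in bond order? At the transition state the two forming bonds stand, on average, at 42% of their change in bond order; under 40% counts as early and over 60% as late, so it is central; the per cent of the stretch measures something else, the place on the way. Along the path the bonds change in one stage.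

Now C4 with C2 again, and O5 with C7: once 76% of the stretch of the path in which the bonds change lies behind, the electronic energy at B3LYP-D3(BJ)/def2-SVP in the gas phase has come to 8.1 kcal/mol above the complex of the two partners; C4-C2 measures 1.75 Å (bond order 0.83), O5-C7 measures 1.87 Å (0.65).

From the point at 76% of that stretch the energy has 28.6 kcal/mol yet to fall to the minimum at the product end of the path. The calculation gives a -20.5 kcal/mol reaction energy between the minima at the two ends of the path, in electronic energy at B3LYP-D3(BJ)/def2-SVP in the gas phase.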